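Start with what sits on the reacting carbons. In the diene, isoprene, `C[C:7]([CH:9]=[CH2:6])=[CH2:3]`, the reacting chain runs C3, C7, C9, C6. C7 carries the methyl group, C9 carries one hydrogen, and C3 and C6 are the two methylene ends. The other molecule is alpha-methylene-gamma-butyrolactone, `O=C1OCC[C:1]1=[CH2:8]`. Its ring has five atoms: the carbonyl carbon, the ring oxygen, two methylene carbons and one alkene carbon. That alkene carbon is C1. It bears no hydrogen: C1 is bonded to the carbonyl carbon, to a ring methylene carbon and, by a double bond outside the ring, to C8. C8 is a bare methylene end. The carbonyl group therefore sits directly on C1, and the ring oxygen is bonded to the carbonyl carbon.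

Now the reaction, which is drawn as one step. C6-C8 forms, joining two methylene ends, and C3-C1 forms, joining the other methylene end of the diene to the lactone's substituted carbon. In the same step, C9-C7 rises to a double bond, C6-C9 drops to a single bond, C7-C3 drops to a single bond and C8-C1 drops to a single bond.

The product, `C[C:7]1=[CH:9][CH2:6][CH2:8][C@@:1]2(CCOC2=O)[CH2:3]1`, is a spiro compound. Its new carbocycle has six atoms, and the lactone ring stays whole with its five atoms, sharing one carbon with the new ring. Going round the new ring: C7, C9, C6, C8, C1, C3. The methyl group stays on C7, which is now double-bonded to C9, and C9 keeps its one hydrogen. C6 and C8 are neighbouring ring methylenes. C3 is a methylene between C7 and C1, so one atom separates the methyl-bearing carbon from the spiro carbon. The spiro carbon is C1, still bonded to the carbonyl carbon and to the lactone's ring methylene, and the drawing fixes one configuration there.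

39 reactions that we have computed ourselves make up a card of this reaction's class: each, as drawn, a Diels-Alder reaction, each with a path that joins its two ends; all of them are computed here along the path that puts the dienophile's carbonyl, cyano or nitro group exo (away from the diene's inner carbons) and places the carbon that bears it 1,3 to the diene's substituted carbon on the new ring, and pair a 2-substituted open-chain diene with a 1,1-disubstituted alkene. Energies are electronic energies at ωB97M-V/def2-TZVP//B3LYP-D3(BJ)/def2-SVP in the gas phase; a barrier counts from the separated molecules. The card's barriers have a median of 17.6 kcal/mol; eight of ten lie between 15.8 kcal/mol and 18.5 kcal/mol. The card's test on itself: each member is left out in turn and given the median of the others; the mean absolute error is 1.0 kcal/mol, and 90% of the estimates lie within two kcal/mol. Left out in its turn, this reaction is given 17.6 kcal/mol. The barrier from the calculation itself is 17.9 kcal/mol. Among the card's barriers this one lies inside the span that holds eight of ten. The estimate came out 0.3 kcal/mol too low, a miss smaller than the card's mean error of 1.0 kcal/mol. At the saddle point, for C6-C8 the card's middle eight tenths run from 1.99 Å to 2.11 Å, the card's estimate is 2.05 Å, the calculated length 2.10 Å; for C3-C1 the card's middle eight tenths run from 2.45 Å to 2.64 Å, the card's estimate is 2.55 Å, the calculated length 2.47 Å. As judged by how far its bonds have changed, the saddle point is early.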